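Which bonds change in the step `[CH2:3]=[CH2:2].C=C[CH:1]([OH:9])[CH3:7]>>C=C[CH:1]=[O:9].[CH3:3][CH2:2][CH3:7]`, and what barrier does the calculation find for it?

The bonds change in a ring of six atoms at the saddle point: C1, C7, C2, C3, H9 and O9, taken in that sequence round the ring. This step is classed by the bonds that change in it: a carbon-carbon bond forms, a carbon-hydrogen bond forms, a carbon-carbon bond breaks, a hydrogen-oxygen bond breaks, a carbon-oxygen single bond becomes a double bond and a carbon-carbon double bond becomes a single bond; the other members are steps that start from two molecules, taken from a public data set and computed anew, that share this pattern. Membership goes by the changing bonds and by which of them share an atom, not by what else the molecules bear; the largest member has 10 non-hydrogen atoms.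

One molecule is ethene, `[CH2:3]=[CH2:2]`, in which C2 and C3 share the double bond and each bears two hydrogens. The other is an alcohol, `C=C[CH:1]([OH:9])[CH3:7]`. Its C1 carries four groups: the hydroxyl group made up of O9 and H9, the methyl group with C7 at its centre, a vinyl group and one hydrogen. Neither molecule bears a formal charge.

The hydroxyl hydrogen H9 passes from oxygen to carbon: H9-O9 breaks and C3-H9 forms. The methyl group passes from C1 to the other end of ethene: C7-C1 breaks and C2-C7 forms. C1-O9 rises to a double bond, and C2-C3 drops to a single bond.

Two molecules come out. One is propenal, `C=C[CH:1]=[O:9]`, where C1 now bears O9 as an aldehyde oxygen, beside its vinyl group and its hydrogen. The other is propane, `[CH3:3][CH2:2][CH3:7]`, with the new chain of C3, C2 and C7, and with H9 as the third hydrogen on C3.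

B3LYP-D3(BJ)/def2-SVP for energies, geometries and harmonic frequencies alike, ideal gases at 298.15 K and 1 atm each; in this class two molecules meet at the saddle point, and barriers count from the separated molecules. The Gibbs free energy of activation is the electronic barrier plus the changes in zero-point energy and thermal enthalpy, plus the entropy term, which is minus the temperature times the change in entropy. A correction of +6.4 kcal/mol leads from this step's barrier of 75.5 kcal/mol in electronic energy to 81.9 kcal/mol in free energy. Two molecules become one unit at the saddle point, so free motion turns into vibration: the entropy term alone comes to +10.2 kcal/mol. 67 steps counted for the class: a median correction of +9.3 kcal/mol, four in five between +7.6 kcal/mol and +10.8 kcal/mol; this step's correction lies under that range. A margin of 1.7 kcal/mol around the electronic barrier plus 9.3 kcal/mol took in at least four in five of these steps: keep it for a further step. 75.5 kcal/mol plus 9.3 kcal/mol makes 84.8 kcal/mol; computed: 81.9 kcal/mol; the gap, 2.9 kcal/mol, lies outside the margin. B3LYP-D3(BJ)/def2-SVP puts this step's electronic barrier too low: on the same geometries ωB97M-V/def2-TZVP gives 87.2 kcal/mol.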